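The reactant `O=[C:7]1NC[C@@H:3]1[OH:1]` is a four-membered ring in which C3 carries the hydroxyl oxygen O1 and the hydrogen H3, and is bonded directly to the amide carbonyl carbon C7; the ring is completed by the nitrogen on C7 and a methylene group. The product `O=[CH:7]NC[C-:3]=[OH+:1]` is an open chain. Reading one structure against the other, C3-C7 breaks, C3-H3 breaks, and C7-H3 forms, so C7 ends as a formyl carbon on nitrogen. C3 is left with two neighbours only, and O1-C3 rises to a double bond as drawn, with a formal negative charge on C3 and a positive one on O1. The three reacting atoms C3, H3 and C7 form a ring of three atoms at the saddle point.

From the structures alone, the forecaster pictured a hydrogen shift between neighbouring carbons coupled to scission of the bond that joins them. Making a divalent carbon should be costly, it reasoned, although opening of the small ring, donation from the hydroxyl group into the emerging carbene centre and acceptance of the hydrogen by the carbonyl carbon should moderate the price. It expected H3 to bridge roughly midway, with the carbon-carbon distance already considerably stretched. A carbon-carbon bond so stretched should have given up much of its order, the forecaster reasoned, while the bond from carbon to the migrating hydrogen, stretched only slightly, should keep a fair fraction, so the scission should be the more advanced coordinate.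

What does the optimised geometry show? At B3LYP-D3(BJ)/def2-SVP in the gas phase, the saddle point has C7-H3 at 1.19 Å and C3-H3 at 1.76 Å and C3-C7 at 1.83 Å at the transition state. For the hydrogen's old bond, the forecast of 1.32 Å for C3-H3 came out 0.44 Å too short. For the ring bond, the forecast of 2.05 Å for C3-C7 came out 0.22 Å too long. The bond orders give the progress of each change: C3-H3 has come 78% of the way from its reactant to its product Wiberg bond order, and C3-C7 has come 39% of the way from its reactant to its product Wiberg bond order. On the question of which breaking bond is ahead, the blind forecast that C3-C7 would be further along than C3-H3 at the transition state does not hold: at the transition state C3-H3 is further along than C3-C7. The new bond can be placed beside them: at the transition state C3-H3 and C7-H3 are about equally far along. As for O1-C3, the calculation gives a Wiberg bond order (IAO basis) of 1.30 for O1-C3 at the transition state. Overall, the transition state is late. What does the step cost? This level gives a barrier of 79.4 kcal/mol in electronic energy above the minimum at the reactant end of the path, and the chain lies at a reaction energy of 42.9 kcal/mol in electronic energy. On the height, the forecast of 55.0 kcal/mol for the barrier in electronic energy came out 24.4 kcal/mol too low.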